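A forecaster working blind had before it the structures, the bonds that change, the level, the medium and what was asked. What stayed hidden from it was every number of the calculation, lengths and energies alike. The step it faced is drawn as `C[C:2](C)=[N+:1]=[N-:6].CC(C)OC[C:5]#[CH:9]>>CC(C)OC[C:5]1=[CH:9][C:2](C)(C)[N:1]=[N:6]1`. As drawn, from left to right, this step is a 1,3-dipolar cycloaddition of a diazo compound to an alkyne. Partner A is `C[C:2](C)=[N+:1]=[N-:6]`, which bears N1, C2 and N6, and partner B is `[CH:9]#[C:5]COC(C)C`, which bears C5 and C9.

N6 is the terminal nitrogen of partner A and N1 its central nitrogen, and C2 carries two methyl groups. As drawn, N1 bears the formal positive charge and N6 the formal negative charge. C9 is the terminal alkyne carbon with its hydrogen, and C5 bears the methylene group that leads to the ether oxygen. Two bonds form, C2-C9 and N6-C5, so a ring of five atoms closes. The ring of the product holds N1, N6, C5, C9 and C2 in that order, with a double bond between C5 and C9 and another between N1 and N6. C2-N1 drops to a single bond, and in the product C2 is a saturated ring carbon that still bears both methyl groups.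

The forecaster reasoned that the main interaction would run from the filled orbital of the dipole into the empty orbital of the alkyne. The forecaster reasoned that the two methyl groups on C2 would raise that filled orbital and make C2 more nucleophilic. It expected the same groups to resist the approach of C2 to the alkyne. The forecaster judged the alkyne to be a weak partner because the ether-bearing methylene on C5 should withdraw only weakly. The forecaster reasoned that a figure for the barrier would have to balance these effects. It reasoned that a strongly exothermic reaction should have an early transition state, with both forming bonds still long. It expected the N6-C5 distance to be clearly the longer of the two, because the terminal nitrogen should be the weaker nucleophile and C5 the more hindered alkyne carbon.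

The energies come into view at this point. Energies are given in electronic energy at M06-2X/def2-TZVP//B3LYP-D3(BJ)/def2-SVP in the gas phase and a barrier is counted from the separated molecules, unless something else is named. With the method of the geometries the calculation reaches a barrier of 7.3 kcal/mol above the separated molecules, in electronic energy at B3LYP-D3(BJ)/def2-SVP in the gas phase. The reference figure of this discussion is a barrier of 11.8 kcal/mol above the separated molecules, in electronic energy at M06-2X/def2-TZVP//B3LYP-D3(BJ)/def2-SVP in the gas phase. The blind forecast of 14.0 kcal/mol for the barrier in electronic energy above the separated molecules at M06-2X/def2-TZVP//B3LYP-D3(BJ)/def2-SVP in the gas phase came out 2.2 kcal/mol too high. The step as a whole carries a -56.4 kcal/mol reaction energy between the separate, relaxed molecules of the two sides, in electronic energy at M06-2X/def2-TZVP//B3LYP-D3(BJ)/def2-SVP in the gas phase.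

What the deformation of each molecule costs is the next question. The calculation charges 14.2 kcal/mol of electronic energy to distort partner A into its transition-state shape at B3LYP-D3(BJ)/def2-SVP in the gas phase. Alongside it stands 7.3 kcal/mol of electronic energy to distort partner B into its transition-state shape at B3LYP-D3(BJ)/def2-SVP in the gas phase. Against these stands an electronic interaction energy of -14.1 kcal/mol between the two distorted partners at the transition state at B3LYP-D3(BJ)/def2-SVP in the gas phase. The frontier orbitals of the separate molecules offer a gap of 6.0 eV from the HOMO of partner A to the LUMO of partner B at B3LYP-D3(BJ)/def2-SVP and a gap of 6.2 eV from the HOMO of partner B to the LUMO of partner A at B3LYP-D3(BJ)/def2-SVP.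

The geometry of the saddle point comes next. In the optimised structure the new carbon-carbon contact appears as C2-C9 at 2.23 Å at the transition state. The forecast of 2.25 Å for C2-C9 came out 0.02 Å too long, which counts as a hit. The other new bond appears as N6-C5 at 2.40 Å. For this distance, the forecast of 2.55 Å for N6-C5 came out 0.15 Å too long, which counts as a hit. The product structure has C2-C9 at 1.50 Å at the product end of the path and N6-C5 at 1.44 Å. Along the path the bonds change in one stage.

How much charge has moved, and how far the bonds have come, are the remaining questions. By bond order is meant the Wiberg bond order in the IAO basis, by charge the IAO charge, at B3LYP-D3(BJ)/def2-SVP. Between the two molecules, partner A has given up 0.13 e of charge at the transition state, and partner B has taken up 0.13 e of charge at the transition state. The new contacts stand as C2-C9 with a bond order of 0.29 at the transition state and N6-C5 with a bond order of 0.21. Among the bonds already drawn stand C2-N1 with a bond order of 1.29, C9-C5 with a bond order of 2.58 and N1-N6 with a bond order of 2.28. C2-C9 has covered 28% of the way to its product bond order, and N6-C5 has covered 19% of the way to its product bond order. The two forming bonds have made 24% of their change in bond order on average, with a synchronicity of 0.81 at the transition state. The blind forecast that the transition state would be early holds: this is an early transition state.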